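Two bonds have to break in `C[C@@H:2]1[CH:5]=[C:9](c2ncco2)[CH2:6][N:3]=[N:8]1>>C/[CH:2]=[CH:5]\[C:9](c1ncco1)=[CH2:6].[N:3]#[N:8]`, C2-N8 and C6-N3, and four bonds already present have to change their order: C2-C5, C9-C6, N3-N8 and C5-C9. As drawn, from left to right, this step is a retro-Diels-Alder loss of dinitrogen from a 3,6-dihydropyridazine to a diene.

The reactant `C[C@@H:2]1[CH:5]=[C:9](c2ncco2)[CH2:6][N:3]=[N:8]1` has a six-membered ring, read round as C2, C5, C9, C6, N3, N8 and back to C2. Two double bonds stand in this ring, C5-C9 between carbons and N3-N8 between the nitrogens; the other four ring bonds are single. C2 is the one stereocentre of the molecule: it bears a methyl group and a hydrogen, and its ring bonds run to C5 and N8. C5 bears a hydrogen. C9 bears no hydrogen; its substituent is an oxazole ring, attached through the carbon that stands between the nitrogen and the oxygen of that ring. C6 is a methylene carbon joined to C9 and N3. N3 and N8 bear no substituent. The atoms of the oxazole ring carry no labels, and that ring is drawn alike on both sides of the arrow.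

C2-N8 and C6-N3 are the two ring bonds to nitrogen, one at each end of N3-N8. No pair of atoms unbonded in the reactant becomes bonded in the products, and every hydrogen stays on the carbon that bore it. C2-C5 rises to a double bond, C9-C6 rises to a double bond, C5-C9 drops to a single bond, and N3-N8 rises to a triple bond. The products are `[N:3]#[N:8]`, in which N3 and N8 now bear only each other, and the open chain `[CH2:6]=[C:9](/[CH:5]=[CH:2]\C)c1ncco1`. In that chain the new C2-C5 double bond is drawn with the methyl group and C9 on the same side, C2 is a stereocentre no longer, and C6 is now a methylene end double-bonded to C9.

In this class one molecule passes through the saddle point; level, geometries and harmonic frequencies: B3LYP-D3(BJ)/def2-SVP; an ideal gas, 298.15 K, 1 atm; barriers count from the reactant at its lowest located minimum. The Gibbs free energy of activation is the electronic barrier plus the changes in zero-point energy and thermal enthalpy, plus the entropy term, which is minus the temperature times the change in entropy. 14.3 kcal/mol in electronic energy, 12.5 kcal/mol in free energy: a correction of -1.8 kcal/mol. The entropy term alone comes to -0.3 kcal/mol: a single molecule keeps its translation and nearly all its rotation on the way to the saddle point. 337 reactions counted for the class: a median correction of -1.9 kcal/mol, four in five between -2.3 kcal/mol and -1.3 kcal/mol; here it lies inside that range. What to try on a further reaction of the class: take off 1.9 kcal/mol, allow a margin of 0.6 kcal/mol; at least four cases in five stayed inside that. What the median correction gives here, 12.4 kcal/mol, misses the computed 12.5 kcal/mol by 0.1 kcal/mol: inside the margin.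

How often such an estimate holds was counted on some computed cases of the class; for further cases it may hold less often.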